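`[CH2:8]=[N+:7]=[N-:6].C1COC([C:5]#[N:2])O1>>C1COC([C:5]2=[N:2][N:6]=[N:7][CH2:8]2)O1`

`[CH2:8]=[N+:7]=[N-:6].FC(F)(F)[C:5]#[N:2]>>FC(F)(F)[C:5]1=[N:2][N:6]=[N:7][CH2:8]1`

As drawn, from left to right, either reaction is a 1,3-dipolar cycloaddition of a diazo compound to a cyano group.

The two structures differ in one group, the substituent on C5: the 1,3-dioxolan-2-yl member carries a 1,3-dioxolan-2-yl group there, and the trifluoromethyl member carries a trifluoromethyl group. The 1,3-dioxolan-2-yl group is a saturated five-membered ring of three carbon atoms and two oxygen atoms, bonded to C5 through the carbon that stands between the two oxygens. The trifluoromethyl group is one carbon bearing three fluorine atoms. Either group sits directly on an atom that gains a bond. In both members, C5 is triply bonded to N2 in a cyano group, and the other reactant is diazomethane, a chain of C8, N7 and N6 with a methylene end at C8, a formal positive charge on the central N7 and a formal negative charge on the terminal N6. Two bonds form, C8-C5 and N6-N2, and no bond breaks outright. C8-N7 drops to a single bond, and C5-N2 drops to a double bond. Each product is a neutral five-membered ring running C5, N2, N6, N7, C8 and back to C5, with three adjacent nitrogen atoms and two carbon atoms. The changed group stands on C5, outside that ring.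

Two barriers that lie 1.0 kcal/mol or less apart count as too close to call; every barrier below is an electronic energy in the gas phase; either member's barrier starts from the separated molecules; no structure is optimised anew for either level: the geometries are those of B3LYP-D3(BJ)/def2-SVP.

At M06-2X/def2-TZVP, the 1,3-dioxolan-2-yl member has a barrier of 17.9 kcal/mol and the trifluoromethyl member one of 11.2 kcal/mol; the trifluoromethyl member's is the lower by 6.7 kcal/mol.

At ωB97M-V/def2-TZVP the calculation gives 16.6 kcal/mol for the 1,3-dioxolan-2-yl member and 10.4 kcal/mol for the trifluoromethyl member; the trifluoromethyl member's is the lower by 6.2 kcal/mol.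

From M06-2X/def2-TZVP to ωB97M-V/def2-TZVP the 1,3-dioxolan-2-yl member's barrier moves by -1.3 kcal/mol and the trifluoromethyl member's by -0.8 kcal/mol: the gap (the trifluoromethyl member's barrier less the 1,3-dioxolan-2-yl member's) goes from -6.7 kcal/mol to -6.2 kcal/mol and so moves by 0.5 kcal/mol.

For the 47 pairs counted in this class, which 39 reactions make up, a gap moves by 0.4 kcal/mol in the median where a barrier moves by 1.3 kcal/mol (sizes alone), and by 1.2 kcal/mol or less in eight pairs of ten; where the gap is called at M06-2X/def2-TZVP, in 37 pairs, the order holds at ωB97M-V/def2-TZVP in 35, turns in none and is too close to call in 2; this pair is among those counted.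

Should a further pair of this class come up, what the gap is at M06-2X/def2-TZVP serves as the estimate at ωB97M-V/def2-TZVP, and 1.2 kcal/mol is what eight of ten keep within; a barrier by itself moves by 1.3 kcal/mol in the median, at least twice as far as a gap (0.4 kcal/mol); how true either level is lies outside these numbers.

The gap of this pair moves by 0.5 kcal/mol, which lies within the 1.2 kcal/mol of eight in ten; the trifluoromethyl member has the lower barrier at M06-2X/def2-TZVP and at ωB97M-V/def2-TZVP alike: the order holds.

How often such an estimate holds was counted on some computed cases of the class; for further cases it may hold less often.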